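The drawing puts an amino group and an ethyl group on one alkene carbon and a carboxylic acid group on the other: `C[CH2:7]/[C:5](=[CH:2]\C(=O)O)[NH2:8]>>C[CH2:7][CH:2](C(=O)O)[C-:5]=[NH2+:8]`. The steps of one class all share one pattern of changing bonds between the same elements; in this step a carbon-carbon bond forms, a carbon-carbon bond breaks, a carbon-nitrogen single bond becomes a double bond and a carbon-carbon double bond becomes a single bond; the members are steps that start from one molecule, taken from a public data set and computed anew. The sorting looks at the changing bonds and at which of them share an atom, at nothing beyond in the molecule; the members hold up to 10 non-hydrogen atoms.

The reactant is an open-chain acid with five carbons in its backbone, the acid carbon at one end and a methyl group at the other. C5 carries N8, which bears two hydrogens, and C7, the methylene carbon of the ethyl group. C5 has no hydrogen of its own. Its partner in the double bond, C2, carries one hydrogen and the acid carbon.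

In the step, C7-C5 breaks and C7-C2 forms, which places the ethyl group on C2. At the saddle point, C7, C5 and C2 form a three-membered ring, and N8 lies outside it. C5-C2 drops to a single bond, and C5-N8 rises to a double bond.

In the product, C2 is a saturated carbon with four different substituents: the ethyl group, the acid group, C5 and a hydrogen. C5 now has two neighbours, C2 and N8, and bears a formal negative charge. N8 bears the formal positive charge, on neighbouring atoms in a molecule that is neutral overall.

In this class one molecule passes through the saddle point; level, geometries and harmonic frequencies: B3LYP-D3(BJ)/def2-SVP; an ideal gas, 298.15 K, 1 atm; barriers count from the minimum at the reactant end of the path. A Gibbs free energy of activation adds to the electronic barrier the changes in zero-point energy, thermal enthalpy and, times minus the temperature, entropy. -2.5 kcal/mol: that is the correction of this step, whose barrier is 86.9 kcal/mol in electronic energy and 84.4 kcal/mol in free energy. 110 steps counted for the class: a median correction of -1.6 kcal/mol, four in five between -2.5 kcal/mol and -0.8 kcal/mol; this step's correction lies at the lower end of that range. Taking 1.6 kcal/mol off the electronic barrier of each of these steps gave the one in free energy to within 0.9 kcal/mol in at least four cases in five: the margin to keep. Checked on this step itself: 85.3 kcal/mol from the rule, 84.4 kcal/mol from the calculation, a distance of 0.9 kcal/mol, inside the margin.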